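I start with what the drawing shows. The reactant is `C=C(O)[C:6](N)([C-:1]=[NH2+:8])[C:3](=C)O`. C6 is a carbon with four single bonds. It carries an amino group, two enol-type vinyl groups that each bear a hydroxyl, and C1. One of those vinyl groups is attached through C3. C1 has a formal negative charge and is drawn with a double bond to N8, which has a formal positive charge and two hydrogens. C1 has only two neighbours, C6 and N8.

Now the product, `C=C(O)/[C:6](N)=[C:1](/[C:3](=C)O)[NH2:8]`. C3 is attached to C1. The group has moved from C6 to the adjacent carbon. I write down the changes one by one. C1-C3 forms. C6-C3 breaks. C6-C1 rises to a double bond. C1-N8 drops to a single bond, and the formal charges are gone. N8 ends as a plain amino group on the new alkene.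

What does the saddle point look like? The moving carbon C3 is held between its old and its new partner. The reacting atoms C1, C3 and C6 form a ring of three atoms there.

The geometries come from one optimisation. The other levels are single points on those same geometries. I fix the convention before any energy: the level is B3LYP-D3(BJ)/def2-SVP in the gas phase and the energies are given in electronic energy, unless something else is named; a barrier is counted from the minimum at the reactant end of the path.

What do I want to know? How high is the barrier for this shift at the level of the geometries? What do the two other levels give for the same saddle point and minima? How does the number move when the dispersion term goes, and when the level changes?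

I take the barriers as a group, and the calculation gives this result: on the geometries optimised at B3LYP-D3(BJ)/def2-SVP, the saddle point's and those of the minima on both sides, the barrier in electronic energy above the minimum at the reactant end of the path in the gas phase comes to 32.9 kcal/mol at B3LYP-D3(BJ)/def2-SVP, 31.9 kcal/mol at B3LYP/def2-SVP and 36.7 kcal/mol at ωB97M-V/def2-TZVP.

Next I look at the reaction energies. At the level of the geometries the calculation gives a reaction energy of -38.4 kcal/mol in electronic energy between the minima at the two ends of the path at B3LYP-D3(BJ)/def2-SVP in the gas phase. With the dispersion term left off there is a reaction energy of -39.7 kcal/mol in electronic energy between the minima at the two ends of the path at B3LYP/def2-SVP//B3LYP-D3(BJ)/def2-SVP in the gas phase. The third level yields a reaction energy of -33.6 kcal/mol in electronic energy between the minima at the two ends of the path at ωB97M-V/def2-TZVP//B3LYP-D3(BJ)/def2-SVP in the gas phase.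

Now the shifts of the barrier. As for the dispersion term, at B3LYP-D3(BJ)/def2-SVP, in electronic energy, the D3(BJ) dispersion term moves the barrier, counted from the minimum at the reactant end of the path, by 0.9 kcal/mol, which counts as about the same. As for the third level, going from B3LYP-D3(BJ)/def2-SVP to ωB97M-V/def2-TZVP//B3LYP-D3(BJ)/def2-SVP, in electronic energy in the gas phase, raises the barrier, counted from the minimum at the reactant end of the path, by 3.9 kcal/mol.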